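Which groups sit on or next to the reacting atoms in `C/[CH:1]=[CH:2]/[CH:3]=[CH:6]\[C:7](C(F)F)=[C:4]=O>>C[C@@H:1]1[CH:2]=[CH:3][CH:6]=[C:7](C(F)F)[C:4]1=O`? C1, at one end of the chain, bears a methyl group and one hydrogen. C4, at the other end, is the central carbon of the ketene and carries the oxygen, and its neighbour C7 bears a difluoromethyl group.

As drawn, from left to right, this step is a six-electron ring closure of a dienylketene to a cyclohexa-2,4-dienone.

What links these two ends in the reactant? C2-C1 is a double bond, C3-C2 a single bond, C6-C3 a double bond, C7-C6 a single bond and C4-C7 the carbon-carbon double bond of the ketene. Across C6-C3, the atoms C2 and C7 are drawn cis.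

Which bonds change? C4-C1 forms and closes a six-membered ring of C1, C2, C3, C6, C7 and C4. C2-C1, C6-C3 and C4-C7 each drop to a single bond, while C3-C2 and C7-C6 each rise to a double bond.

What is new at the reacting atoms? C1 is now a stereocentre bonded to C4, and C4 is a ring ketone carbon.

The geometries come from B3LYP-D3(BJ)/def2-SVP; the barriers, electronic energies in the gas phase, count from the reactant at its lowest located minimum.

This step's barrier reads 8.7 kcal/mol at B3LYP-D3(BJ)/def2-SVP and 9.3 kcal/mol at B3LYP-D3(BJ)/def2-TZVP, a move by +0.6 kcal/mol.

Over 115 steps of the class, computed alike, that change has a median of +1.3 kcal/mol; its middle eight tenths run from +0.9 kcal/mol to +1.8 kcal/mol: this step lies under the lower end of that span.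

What carries over to a next step computed alike is the barrier at B3LYP-D3(BJ)/def2-SVP plus the class's median, with an allowance of 0.5 kcal/mol, as an estimate of the barrier at B3LYP-D3(BJ)/def2-TZVP: eight of ten or more of the counted steps lay inside.

On this step itself the barrier at B3LYP-D3(BJ)/def2-SVP lies 0.6 kcal/mol from the one at B3LYP-D3(BJ)/def2-TZVP; the median added brings it to 10.0 kcal/mol, 0.7 kcal/mol away: outside the allowance; here the barrier at B3LYP-D3(BJ)/def2-SVP taken as it is lies nearer than the sum.

The 115 steps counted include this step.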